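`CC(=O)[N-:9]/[N+:1](C)=[N:8]/C(F)(F)F.FC(F)[C:6]#[CH:7]>>CC(=O)[N:9]1[N:1](C)[N:8](C(F)(F)F)[C:6](C(F)F)=[CH:7]1`

`CC(=O)[N-:9]/[N+:1](C)=[N:8]/C(F)(F)F.C[C:6]#[CH:7]>>CC(=O)[N:9]1[N:1](C)[N:8](C(F)(F)F)[C:6](C)=[CH:7]1`

The pair shown is made of two reactions of a single class: from left to right as drawn, a 1,3-dipolar cycloaddition of an azimine to an alkyne each time.

The difluoromethyl member and the methyl member have the same azimine on the left-hand side, `CC(=O)[N-:9]/[N+:1](C)=[N:8]/C(F)(F)F`: a chain of three nitrogen atoms in which N9 carries an acetyl group and a formal negative charge, N1 carries a methyl group and a formal positive charge, and N8, joined to N1 by a double bond, carries a trifluoromethyl group. Its partner on the left-hand side is a terminal alkyne with the triple bond C6-C7 and a hydrogen on C7: `[CH:7]#[C:6]C(F)F` in the difluoromethyl member, `[CH:7]#[C:6]C` in the methyl member. The right-hand side of each reaction is a single molecule, `CC(=O)[N:9]1[CH:7]=[C:6](C(F)F)[N:8](C(F)(F)F)[N:1]1C` in the difluoromethyl member and `CC(=O)[N:9]1[CH:7]=[C:6](C)[N:8](C(F)(F)F)[N:1]1C` in the methyl member. Its five-membered ring runs through N9, N1, N8, C6 and C7 and closes back to N9. In both reactions the right-hand side has two bonds that the left-hand side has not: N8-C6 and N9-C7. As drawn, no bond is gone outright. N8-N1 drops to a single bond, C6-C7 is a double bond on the right-hand side, and the formal charges on N9 and N1 are gone. The one group that is changed is the group on C6: a difluoromethyl group in the difluoromethyl member, a methyl group in the methyl member. On each side it is bonded directly to C6, an atom whose bonds change; on the right-hand side C6 is a ring carbon.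

Structures are not part of the comparison: reactants and products are the gas-phase ones in both media; what is compared throughout is the electronic reaction energy at B3LYP-D3(BJ)/def2-SVP; lower means further towards the negative; at 1.0 kcal/mol or less apart, two reaction energies are too close to call; one definition serves both members: right-hand side less left-hand side, taken between the separate, relaxed molecules of the two sides.

In the gas phase the difluoromethyl member shows a reaction energy of -74.9 kcal/mol, the methyl member one of -63.8 kcal/mol; the two differ by 11.1 kcal/mol, with the difluoromethyl member the lower.

For the reaction energy in a conductor-like polarizable continuum model of acetonitrile the calculation returns -70.3 kcal/mol for the difluoromethyl member and -61.4 kcal/mol for the methyl member, so that the difluoromethyl member lies 8.9 kcal/mol lower.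

Run the methyl member's reaction forwards and the difluoromethyl member's backwards, on paper: the energy of that exchange is the methyl member's reaction energy less the difluoromethyl member's.

Between the gas phase and the conductor-like model of acetonitrile the shifts in reaction energy are +4.6 kcal/mol for the difluoromethyl member, +2.4 kcal/mol for the methyl member; that takes the difference from +11.1 kcal/mol to +8.9 kcal/mol: a change of 2.2 kcal/mol.

The count for this class covers 570 pairs built from 377 reactions: a reaction energy shifts by 6.7 kcal/mol in the median, a difference by 1.4 kcal/mol (sizes only); eight in ten differences change by 3.1 kcal/mol at most; of 447 pairs with a lower member in the gas phase, that member is still the lower in the conductor-like model of acetonitrile in 399, the other one in 4, and the call is too close in 44; this pair was itself counted.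

Given a further pair from this class, take the difference in the conductor-like model of acetonitrile to be its value in the gas phase: within 3.1 kcal/mol of that value eight times out of ten; in 399 of the 447 ranked pairs the lower member stays the same; the 1.4 kcal/mol of a difference compares with 6.7 kcal/mol for a reaction energy on its own: at least double; the 3.1 kcal/mol reflects how the differences scatter, not how accurate the continuum model is.

The rule, applied to this pair, misses by 2.2 kcal/mol, within the 3.1 kcal/mol allowed; the ranking is the same both times: the difluoromethyl member lies lower in the gas phase and in the conductor-like model of acetonitrile.

How often such an estimate holds was counted on some computed cases of the class; for further cases it may hold less often.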